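`Br[c:5]1[cH:4][cH:1]o[cH:8]1.CC(=O)/[CH:6]=[CH:2]/Cl>>CC(=O)[C@@H:6]1[C@H:8]2O[C@H:1]([CH:4]=[C:5]2Br)[C@H:2]1Cl`

`CO[c:5]1[cH:4][cH:1]o[cH:8]1.CC(=O)/[CH:6]=[CH:2]/Cl>>CO[C:5]1=[CH:4][C@@H:1]2O[C@H:8]1[C@H:6](C(C)=O)[C@H:2]2Cl`

As drawn, from left to right, either reaction is a Diels-Alder reaction.

In both reactions the partner for the furan is the same enone, a methyl ketone with a C2-C6 double bond. C6 carries the acetyl group and C2 carries a chlorine. The other partner, the diene, is a furan: a five-membered ring of four carbons and one oxygen, with C1 and C8 the two carbons bonded to the oxygen, and C4 and C5 between them. Two new bonds form, C1-C2 and C8-C6, and none breaks. C2-C6 drops to a single bond, C1-C4 and C5-C8 drop to single bonds, and C4-C5 rises to a double bond. The one change from member to member is the group on C5: the bromo member has a bromine there, and the methoxy member has a methoxy group, bonded through its oxygen. C5 gains no new bond itself; it sits next to C8, which does. Each product is an oxygen-bridged bicycle: a ring of six carbons, C1, C2, C6, C8, C5 and C4, with the furan oxygen spanning C1 and C8. Its carbon-carbon double bond is C4-C5, with the changed group on C5, the chlorine on C2 and the acetyl group on C6.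

Two barriers that lie 1.0 kcal/mol or less apart count as too close to call; both levels use one set of geometries, optimised at B3LYP-D3(BJ)/def2-SVP; the barriers are given in electronic energy, in the gas phase; both members' barriers are counted from the separated molecules.

The bromo member's barrier stands at 14.5 kcal/mol and the methoxy member's at 8.8 kcal/mol at B3LYP-D3(BJ)/def2-SVP; the methoxy member's is the lower by 5.7 kcal/mol.

At B3LYP-D3(BJ)/def2-TZVP one finds a barrier of 18.1 kcal/mol for the bromo member and of 13.4 kcal/mol for the methoxy member; the methoxy member's is the lower by 4.7 kcal/mol.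

The bromo member's barrier moves by +3.6 kcal/mol from B3LYP-D3(BJ)/def2-SVP to B3LYP-D3(BJ)/def2-TZVP, the methoxy member's by +4.6 kcal/mol; the gap, the methoxy member's barrier less the bromo member's, goes from -5.7 kcal/mol to -4.7 kcal/mol: a move of 1.0 kcal/mol.

For the 3,505 pairs counted in this class, which 3,749 reactions make up, the sizes of the moves have these medians: 4.1 kcal/mol for a barrier, 0.3 kcal/mol for a gap; for eight of ten gaps the move is 0.7 kcal/mol or less; of the 2,051 pairs whose gap is called at B3LYP-D3(BJ)/def2-SVP, the order at B3LYP-D3(BJ)/def2-TZVP is the same in 1,809, the reverse in 2 and too close to call in 240; this pair is one of those counted.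

Turning to a further pair of the class, the gap at B3LYP-D3(BJ)/def2-SVP carries over to B3LYP-D3(BJ)/def2-TZVP as it is, within 0.7 kcal/mol in eight cases of ten; a single barrier is another matter: its median move, 4.1 kcal/mol, is at least twice the gap's, 0.3 kcal/mol; these numbers are on the change of level alone, not on how true either level is.

With 1.0 kcal/mol, the move of this pair's gap lies beyond the allowance of 0.7 kcal/mol; the order of the two holds, with the methoxy member the lower at B3LYP-D3(BJ)/def2-SVP as at B3LYP-D3(BJ)/def2-TZVP.

How often such an estimate holds was counted on some computed cases of the class; for further cases it may hold less often.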